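`CC(=O)[CH:9]=[N+:2]=[N-:1].CO[C:8]#[C:7]C`

Two bonds have to be made: C9-C8 and N1-C7. Here is the step as drawn: `CC(=O)[CH:9]=[N+:2]=[N-:1].CO[C:8]#[C:7]C>>CO[C:8]1=[C:7](C)[N:1]=[N:2][C@@H:9]1C(C)=O`. I read the left side atom by atom. C9 carries the acetyl group and one hydrogen, and it is doubly bonded to N2. N2 is the middle atom of the diazo group and bears the plus charge. N1 is its end atom and bears the minus charge. C8 and C7 are the two alkyne carbons. C8 carries the methoxy group, C7 the methyl group.

Now the right side. C9 is bonded to C8, and N1 is bonded to C7. C9-N2 drops to a single bond. C8-C7 is triple on the left and double on the right. The drawn product holds a ring of five atoms. I count them once more: C9, C8, C7, N1, N2. Both formal charges are gone. C9 still carries its hydrogen and the acetyl group.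

As drawn, from left to right, this step is a 1,3-dipolar cycloaddition of a diazo compound to an alkyne.

That settles the drawing. The open matters lie along the path. I fix my terms now. Energies are given in electronic energy at B3LYP-D3(BJ)/def2-SVP in the gas phase and a barrier is counted from the complex of the two partners, unless something else is named. The charges are IAO charges and the bond orders are of Wiberg's kind, in the IAO basis.

I turn to C9-C8 and N1-C7. 4% of the way along the stretch of the path in which the bonds change, the electronic energy at B3LYP-D3(BJ)/def2-SVP in the gas phase lies 16.0 kcal/mol above the complex of the two partners; C9-C8 measures 2.52 Å (bond order 0.07), N1-C7 measures 2.58 Å (0.06).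

Next I want the saddle point. Where does the transition state lie? 31% of the stretch of the path in which the bonds change lies before the transition state. How high does it stand? The climb to it comes out as a 23.1 kcal/mol barrier in electronic energy above the complex of the two partners at B3LYP-D3(BJ)/def2-SVP in the gas phase. Beside that stands a 25.0 kcal/mol barrier in electronic energy above the complex of the two partners at ωB97M-V/def2-TZVP//B3LYP-D3(BJ)/def2-SVP in the gas phase.

At that saddle point the reacting atoms form a ring of five atoms. The carbonyl group on C9 is s-cis: its oxygen stands on the same side of its bond to C9 as the double bond C9-N2.

How far have the forming bonds come at that saddle point? The two forming bonds have made 27% of their change in bond order at the transition state, on average: by that measure (under 40% early, over 60% late) it is early; where it lies on the way, in per cent of the stretch, is another measure. Along the path the bonds change in one stage.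

I move on along the path and return to C9 and C8, then N1 and C7. 50% of the way along the stretch of the path in which the bonds change, the electronic energy at B3LYP-D3(BJ)/def2-SVP in the gas phase lies 16.9 kcal/mol above the complex of the two partners; C9-C8 measures 1.98 Å (bond order 0.58), N1-C7 measures 2.13 Å (0.50). From the point at 50% of that stretch the energy has 58.9 kcal/mol yet to fall to the minimum at the product end of the path. For the step as a whole, the calculation gives a reaction energy of -42.0 kcal/mol in electronic energy between the minima at the two ends of the path at B3LYP-D3(BJ)/def2-SVP in the gas phase.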